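What sits on the reacting atoms in `N#CC[N:8]=[N+:9]=[N-:4].Clc1cccc([C:3]#[CH:1])c1>>N#CC[n:8]1[n:9][n:4][cH:1][c:3]1-c1cccc(Cl)c1`? N8 carries the cyanomethyl group, N9 stands in the middle of the nitrogen chain, and N4 is the bare end of that chain. On the alkyne, C3 carries the chlorophenyl ring, with the chlorine meta to the triple bond, and C1 carries one hydrogen.

Which bonds must form? The drawing answers with two new bonds, N8-C3 and N4-C1. The three nitrogens and the two alkyne carbons close a five-membered ring, with the cyanomethyl group and the aryl ring on neighbouring ring atoms. As drawn, from left to right, this step is a 1,3-dipolar cycloaddition of an azide to an alkyne.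

How hard should this ring closure be? The forecaster assumed that the cyanomethyl group and the chlorophenyl ring would each withdraw electrons only mildly. The forecaster reasoned that neither partner would be strongly polarised toward the other, so that the frontier orbital interaction should stay weak. The forecaster expected the barrier to be set mostly by the distortion needed to bend the linear azide and alkyne. The forecaster expected a further penalty from the aryl ring beside the cyanomethyl arm. The forecaster reasoned that the two new sigma bonds and the new five-membered ring would outweigh the loss of the alkyne pi system.

How high is the barrier? Unless something else is named, barriers are counted from the separated molecules and given in electronic energy, in the gas phase, at ωB97M-V/def2-TZVP//B3LYP-D3(BJ)/def2-SVP. The calculation arrives at a barrier of 17.4 kcal/mol at ωB97M-V/def2-TZVP//B3LYP-D3(BJ)/def2-SVP in the gas phase, in electronic energy, above the separated molecules. The blind forecast of 27.5 kcal/mol for the barrier in electronic energy above the separated molecules at ωB97M-V/def2-TZVP//B3LYP-D3(BJ)/def2-SVP in the gas phase was 10.1 kcal/mol too high.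

What do other levels make of the same saddle point? One set of structures, the saddle point and the minima on both sides as optimised at B3LYP-D3(BJ)/def2-SVP, gives a barrier in electronic energy above the separated molecules in the gas phase of 11.5 kcal/mol at B3LYP-D3(BJ)/def2-SVP, 10.0 kcal/mol at B3LYP-D3(BJ)/6-31G(d), 15.6 kcal/mol at M06-2X/6-31G(d), 19.4 kcal/mol at ωB97X-D/def2-TZVP and 17.4 kcal/mol at ωB97M-V/def2-TZVP. Measured against the level of the geometries, from B3LYP-D3(BJ)/def2-SVP to B3LYP-D3(BJ)/6-31G(d)//B3LYP-D3(BJ)/def2-SVP the barrier, counted from the separated molecules, falls by 1.5 kcal/mol; both barriers are in electronic energy in the gas phase. On the same comparison, from B3LYP-D3(BJ)/def2-SVP to M06-2X/6-31G(d)//B3LYP-D3(BJ)/def2-SVP the barrier, counted from the separated molecules, rises by 4.1 kcal/mol; both barriers are in electronic energy in the gas phase. From B3LYP-D3(BJ)/def2-SVP to ωB97X-D/def2-TZVP//B3LYP-D3(BJ)/def2-SVP the barrier, counted from the separated molecules, rises by 7.9 kcal/mol; both barriers are in electronic energy in the gas phase.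

What does a continuum medium do to the barrier? The barrier, counted from the separated molecules, rises by 2.8 kcal/mol on the way from the gas phase into a conductor-like polarizable continuum model of acetonitrile, at B3LYP-D3(BJ)/def2-SVP, in electronic energy. In the second model of that solvent, the barrier, counted from the separated molecules, rises by 1.8 kcal/mol on the way from the gas phase into the SMD (solvation model based on density) continuum model of acetonitrile, at B3LYP-D3(BJ)/def2-SVP, in electronic energy. For the other solvent, the barrier, counted from the separated molecules, rises by 1.6 kcal/mol on the way from the gas phase into a conductor-like polarizable continuum model of toluene, at B3LYP-D3(BJ)/def2-SVP, in electronic energy. In its second model, the barrier, counted from the separated molecules, moves by 0.6 kcal/mol on the way from the gas phase into the SMD (solvation model based on density) continuum model of toluene, at B3LYP-D3(BJ)/def2-SVP, in electronic energy: the two values count as about the same.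

Where does the step lead? The path ends with a -67.3 kcal/mol reaction energy at ωB97M-V/def2-TZVP//B3LYP-D3(BJ)/def2-SVP in the gas phase, in electronic energy, between the minima at the two ends of the path. The geometry's own level has a -66.1 kcal/mol reaction energy at B3LYP-D3(BJ)/def2-SVP in the gas phase, in electronic energy, between the minima at the two ends of the path. The step shows a -73.2 kcal/mol reaction energy at ωB97M-V/def2-TZVP//B3LYP-D3(BJ)/def2-SVP in the gas phase, in electronic energy, between the separate, relaxed molecules of the two sides. The blind forecast of -61.0 kcal/mol for the reaction energy in electronic energy between the separate, relaxed molecules of the two sides at ωB97M-V/def2-TZVP//B3LYP-D3(BJ)/def2-SVP in the gas phase was 12.2 kcal/mol too high.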